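`CC[C:2](=[O:1])/[C:7](F)=[C:5](/C)[O:4][C:3](C)=O`

A fluorine on C7, an ethyl group on C2, a methyl group on C5 and an acetyl group on O4 sit on or next to the reacting atoms: `CC[C:2](=[O:1])/[C:7](F)=[C:5](/C)[O:4][C:3](C)=O>>CC/[C:2]([O:1][C:3](C)=O)=[C:7](\F)[C:5](C)=[O:4]`.

As drawn, from left to right, this step is a 1,5-shift of an acyl group between the two oxygens of an enol ester of a 1,3-dicarbonyl compound.

Read from the left, the reactant `CC[C:2](=[O:1])/[C:7](F)=[C:5](/C)[O:4][C:3](C)=O` opens with a ketone. C2 carries the ethyl group and a double bond to O1, and its remaining bond goes to C7. C7 carries the fluorine and stands in a carbon-carbon double bond to C5. C5 carries the methyl group and O4, and O4 is the single-bonded oxygen of the ester, tied to the acetyl carbon C3. C3 also carries a methyl group and a carbonyl oxygen of its own, and these two stay as they are.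

Take the acetyl group away and what remains is the enol of a diketone, with an ethyl group on one carbonyl carbon, a methyl group on the other and a fluorine on the carbon between them. The atoms O1, C2, C7, C5 and O4 make an open chain with an oxygen at each end, and the acetyl group is attached at the O4 end.

One bond breaks and one forms, both at C3: O4-C3 breaks and O1-C3 forms. Along the chain the double and single bonds change places: O1-C2 drops to a single bond, C2-C7 rises to a double bond, C7-C5 drops to a single bond, and C5-O4 rises to a double bond. No hydrogen changes place, and the fluorine, the ethyl group and the methyl group stay on their carbons.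

In the product `CC/[C:2]([O:1][C:3](C)=O)=[C:7](\F)[C:5](C)=[O:4]`, O1 now bears the acetyl group, O4 is the carbonyl oxygen of a methyl ketone, and a new carbon-carbon double bond joins C2 to the fluorine-bearing C7.

Both barriers count from the reactant at its lowest located minimum, at B3LYP-D3(BJ)/def2-SVP, with geometries and harmonic frequencies of that level, as an ideal gas at 298.15 K and 1 atm; in this class one molecule passes through the saddle point.

From electronic to Gibbs free energy a barrier adds three changes: zero-point energy, thermal enthalpy, and entropy times minus the temperature.

The barrier goes from 15.8 kcal/mol in electronic energy to 16.0 kcal/mol in free energy: by +0.2 kcal/mol.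

One molecule keeps its translation and nearly all its rotation: the entropy term alone comes to +1.0 kcal/mol.

213 reactions of the class are counted: their median correction is +0.7 kcal/mol, and four of five run from -0.2 kcal/mol to +1.6 kcal/mol; here it lies inside that range.

For a further reaction of the class: its electronic barrier plus 0.7 kcal/mol, margin 0.9 kcal/mol: enough in at least four of five counted reactions.

15.8 kcal/mol plus 0.7 kcal/mol makes 16.5 kcal/mol; computed: 16.0 kcal/mol; the gap, 0.5 kcal/mol, lies inside the margin.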